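The bonds to deal with in `CC(C)(C)c1ccc([S@H+:8][SiH2-:5])cc1>>CC(C)(C)c1ccc([S:8][SiH3:5])cc1` are Si5-H8, which forms, and S8-H8, which breaks. The step drawn here, read from left to right, is a shift of a hydrogen from sulfur to silicon in the Lewis adduct of a silylene with a single thiol molecule, the second half of the insertion into the S-H bond, computed in the gas phase.

Start with the left side of the drawing. S8 carries the aryl ring with its tert-butyl group, the hydrogen H8 and the silicon Si5, and it bears a formal plus charge. Si5 bears a formal minus charge and two hydrogens of its own. On the right side the formal charges are gone, H8 has moved across, and Si5 carries three hydrogens. That much can be read from the structures alone. What a chemist wants from the calculation is a barrier, and one saddle point can be quoted as several numbers, all of them correct.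

How high is the saddle point? Which kind of energy is being quoted? Where does the count begin? And where does the step end up?

For everything below, the level is ωB97M-V/def2-TZVP//B3LYP-D3(BJ)/def2-SVP in the gas phase, the energies are given in electronic energy and a barrier is counted from the reactant at its lowest located minimum, unless something else is named. On that footing, the step has a barrier that comes to 17.3 kcal/mol in electronic energy above the reactant at its lowest located minimum at ωB97M-V/def2-TZVP//B3LYP-D3(BJ)/def2-SVP in the gas phase.

Now for the kinds of energy, one at a time. Zero-point energy comes in next, and the step shows a barrier that comes to 15.0 kcal/mol in electronic energy with zero-point energy above the reactant at its lowest located minimum at ωB97M-V/def2-TZVP//B3LYP-D3(BJ)/def2-SVP in the gas phase. Going on to enthalpy, the calculation has a barrier that comes to 14.9 kcal/mol in enthalpy above the reactant at its lowest located minimum at ωB97M-V/def2-TZVP//B3LYP-D3(BJ)/def2-SVP in the gas phase.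

The next quantity is the one that enters the rate constant of a step: the difference between the transition state and the reactant. Here the step has a barrier that comes to 15.0 kcal/mol in free energy (harmonic, 1 atm) above the reactant at its lowest located minimum at ωB97M-V/def2-TZVP//B3LYP-D3(BJ)/def2-SVP in the gas phase. The barrier, counted from the reactant at its lowest located minimum, falls by 2.3 kcal/mol when free energy (harmonic, 1 atm) takes the place of electronic energy at B3LYP-D3(BJ)/def2-SVP in the gas phase. Handling the low modes separately gives a barrier that comes to 15.1 kcal/mol in free energy (low modes after Grimme, 1 atm) above the reactant at its lowest located minimum at ωB97M-V/def2-TZVP//B3LYP-D3(BJ)/def2-SVP in the gas phase. Changing the standard state gives a barrier that comes to 15.0 kcal/mol in free energy (harmonic, 1 M) above the reactant at its lowest located minimum at ωB97M-V/def2-TZVP//B3LYP-D3(BJ)/def2-SVP in the gas phase, and with the low modes handled separately, a barrier that comes to 15.1 kcal/mol in free energy (low modes after Grimme, 1 M) above the reactant at its lowest located minimum at ωB97M-V/def2-TZVP//B3LYP-D3(BJ)/def2-SVP in the gas phase.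

Then there is the question of where to start counting. The count can also begin where the path itself begins, and that gives a barrier that comes to 17.3 kcal/mol in electronic energy above the minimum at the reactant end of the path at ωB97M-V/def2-TZVP//B3LYP-D3(BJ)/def2-SVP in the gas phase.

That leaves the end of the step, with the former H8 on Si5.

The step shows a -46.2 kcal/mol reaction energy in electronic energy between the minima at the two ends of the path at B3LYP-D3(BJ)/def2-SVP in the gas phase. The step also has a -47.7 kcal/mol reaction energy in electronic energy between the minima at the two ends of the path at ωB97M-V/def2-TZVP//B3LYP-D3(BJ)/def2-SVP in the gas phase.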